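`C[Si](C)(C)[C-:8]([CH:2]=[CH2:1])[N+:7](C)=[CH2:5]>>C[Si](C)(C)[C:8]1=[CH:2][CH2:1][CH2:5][N:7]1C`

`C[N+:7]([C-:8](C1OCCO1)[CH:2]=[CH2:1])=[CH2:5]>>C[N:7]1[C:8](C2OCCO2)=[CH:2][CH2:1][CH2:5]1`

Each of the two reactions drawn here, read from left to right, is a 1,5-electrocyclisation of a C-vinyl azomethine ylide.

One thing differs between the two structures: the group on C8. The trimethylsilyl member has a trimethylsilyl group there, with silicon bonded directly to C8. The 1,3-dioxolan-2-yl member has a 1,3-dioxolan-2-yl group there, a saturated five-membered ring with two oxygens, bonded to C8 through the ring carbon that lies between them.

The rest of the drawing is shared. Each reactant is an open five-atom chain, C1, C2, C8, N7, C5. C1 is a methylene end double-bonded to C2, and C5 is a methylene end double-bonded to N7. N7 also bears a methyl group and the formal plus charge, and C8 bears the formal minus charge.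

In both reactions C5-C1 forms between the two methylene ends, and no bond breaks. C8-C2 rises to a double bond, while C2-C1 and N7-C5 each drop to a single bond.

C8 is the middle atom of the chain, two bonds from each joining carbon, so the changed group sits on an atom of the new double bond.

Each product is a neutral five-membered ring containing one nitrogen, which keeps its methyl group. The changed group stays on C8, now a ring carbon.

The geometries come from B3LYP-D3(BJ)/def2-SVP for both kinds of energy, the harmonic frequencies from the same level; both members' barriers are counted from the reactant at its lowest located minimum; at 1.0 kcal/mol or less a gap counts as too close to call; the level and the medium stay the same throughout: B3LYP-D3(BJ)/def2-SVP, in the gas phase; to get the zero-point-corrected energy, the harmonic vibrations' zero-point energy is added to the electronic energy.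

The trimethylsilyl member comes to a barrier of 9.2 kcal/mol in electronic energy, the 1,3-dioxolan-2-yl member to one of 9.9 kcal/mol: 0.7 kcal/mol apart, and so too close to call.

For the trimethylsilyl member the barrier in the zero-point-corrected energy is 8.4 kcal/mol, for the 1,3-dioxolan-2-yl member it is 9.8 kcal/mol; the trimethylsilyl member's is the lower by 1.4 kcal/mol.

Going from electronic energy to the zero-point-corrected energy, the barrier of the trimethylsilyl member moves by -0.8 kcal/mol, that of the 1,3-dioxolan-2-yl member by -0.1 kcal/mol; the 1,3-dioxolan-2-yl member's barrier less the trimethylsilyl member's makes a gap of +0.7 kcal/mol before the change and of +1.4 kcal/mol after, a move of 0.7 kcal/mol.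

Over 123 counted pairs, made of 79 reactions of this class, the same change of the kind of energy moves a barrier by 0.2 kcal/mol in the median and a pair's gap by 0.1 kcal/mol, sizes without sign; eight of ten gaps move by 0.3 kcal/mol or less; among the 61 pairs with a called gap in electronic energy the order is the same in the zero-point-corrected energy for 61, the other way round for none and too close to call for none; the count takes in this pair too.

Should a further pair of this class come up, take the gap in electronic energy as the estimate of the gap in the zero-point-corrected energy, usually to within 0.3 kcal/mol; a single barrier is another matter: its median move, 0.2 kcal/mol, is at least twice the gap's, 0.1 kcal/mol; how true the harmonic treatment is lies outside these numbers.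

With 0.7 kcal/mol, the move of this pair's gap lies beyond the allowance of 0.3 kcal/mol; too close to call in electronic energy, the pair's order is called in the zero-point-corrected energy: the trimethylsilyl member has the lower barrier.

How often such an estimate holds was counted on some computed cases of the class; for further cases it may hold less often.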